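The bonds to be made and broken can be read from `CCOC(=O)/[CH:2]=[S+:6]/[O-:9].CS[CH:5]=[CH2:4]>>CCOC(=O)[C@H:2]1[S:6][O:9][CH2:4][C@H:5]1SC`. C2-C5 and O9-C4 form. C2-S6 and C5-C4 each drop to a single bond. Five atoms, C2, S6, O9, C4 and C5, make up the ring of the product, which carries the ester group on C2 and the methylthio group on C5. The step drawn here, read from left to right, is a 1,3-dipolar cycloaddition of a sulfine (a thiocarbonyl oxide) to an alkene. This sulfine has two forms, and this step starts from the one with the larger group on carbon across from the oxygen; its barrier and reaction energy count from that form alone.

The saddle point and the minima on both sides were optimised at B3LYP-D3(BJ)/def2-SVP, and every other level named below is a single point on those geometries. At the saddle point the reacting atoms form a ring of five atoms, and its shape is endo, with the ester carbonyl group s-trans to the C2-S6 bond. How high does that saddle point stand above the separated molecules? How far does the number differ from one level to another, with the geometries left as they are? And how large is the reaction energy at each level?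

The level is B3LYP-D3(BJ)/def2-SVP in the gas phase, the energies are given in electronic energy and a barrier is counted from the separated molecules, unless something else is named. The shifts from the level of the geometries come first. With the same basis set, going from B3LYP-D3(BJ)/def2-SVP to B3LYP/def2-SVP//B3LYP-D3(BJ)/def2-SVP, in electronic energy in the gas phase, raises the barrier, counted from the separated molecules, by 10.8 kcal/mol. With another basis set, going from B3LYP-D3(BJ)/def2-SVP to B3LYP-D3(BJ)/6-31G(d)//B3LYP-D3(BJ)/def2-SVP, in electronic energy in the gas phase, moves the barrier, counted from the separated molecules, by 0.7 kcal/mol: the two values count as about the same. Three levels remain, each with a functional of its own and all with one basis set. Here, going from B3LYP-D3(BJ)/def2-SVP to M06-2X/def2-TZVP//B3LYP-D3(BJ)/def2-SVP, in electronic energy in the gas phase, raises the barrier, counted from the separated molecules, by 12.4 kcal/mol. Then, going from B3LYP-D3(BJ)/def2-SVP to ωB97M-V/def2-TZVP//B3LYP-D3(BJ)/def2-SVP, in electronic energy in the gas phase, raises the barrier, counted from the separated molecules, by 13.4 kcal/mol. Finally, going from B3LYP-D3(BJ)/def2-SVP to ωB97X-D/def2-TZVP//B3LYP-D3(BJ)/def2-SVP, in electronic energy in the gas phase, raises the barrier, counted from the separated molecules, by 16.3 kcal/mol.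

The barriers themselves stand in the same order of levels. In the calculation, the barrier in electronic energy above the separated molecules in the gas phase, always with the saddle point and the minima on both sides as optimised at B3LYP-D3(BJ)/def2-SVP, comes to 7.3 kcal/mol at B3LYP-D3(BJ)/def2-SVP, 18.1 kcal/mol at B3LYP/def2-SVP, 8.0 kcal/mol at B3LYP-D3(BJ)/6-31G(d), 19.7 kcal/mol at M06-2X/def2-TZVP, 20.7 kcal/mol at ωB97M-V/def2-TZVP and 23.6 kcal/mol at ωB97X-D/def2-TZVP.

Now the reaction energies, for the step from `CCOC(=O)/C=[S+]/[O-]` and `C=CSC` to the product `CCOC(=O)[C@H]1SOC[C@H]1SC`, again level by level. The level of the geometries gives a reaction energy of -43.8 kcal/mol in electronic energy between the separate, relaxed molecules of the two sides at B3LYP-D3(BJ)/def2-SVP in the gas phase. The next two levels yield a reaction energy of -33.4 kcal/mol in electronic energy between the separate, relaxed molecules of the two sides at B3LYP/def2-SVP//B3LYP-D3(BJ)/def2-SVP in the gas phase and a reaction energy of -41.8 kcal/mol in electronic energy between the separate, relaxed molecules of the two sides at B3LYP-D3(BJ)/6-31G(d)//B3LYP-D3(BJ)/def2-SVP in the gas phase. The three remaining levels yield a reaction energy of -35.9 kcal/mol in electronic energy between the separate, relaxed molecules of the two sides at M06-2X/def2-TZVP//B3LYP-D3(BJ)/def2-SVP in the gas phase, a reaction energy of -35.1 kcal/mol in electronic energy between the separate, relaxed molecules of the two sides at ωB97M-V/def2-TZVP//B3LYP-D3(BJ)/def2-SVP in the gas phase and a reaction energy of -30.7 kcal/mol in electronic energy between the separate, relaxed molecules of the two sides at ωB97X-D/def2-TZVP//B3LYP-D3(BJ)/def2-SVP in the gas phase.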